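How high is the barrier of this step, and how far have the hydrogens moved at its transition state?

Let us begin with what the forecaster had in hand. It saw the structures and the bonds that change, and it saw no number from the calculation: no energy and no length. The step as drawn is `C(/C=C/c1cc(c(cc1)O)O)(=O)OC[C@@H]1[C@H]2O[C@]([C@@]([O-:2])(OCC(F)(F)F)[NH2+:10]CCC)(C[C@@H](O)[C@H]2O)O1.[c:6]1(=[O:8])[nH:3]cccc1>>C(F)(CO[C@@]([C@@]12O[C@H](COC(=O)/C=C/c3ccc(O)c(O)c3)[C@@H](O1)[C@@H]([C@H](O)C2)O)([OH:2])[NH:10]CCC)(F)F.c1cc[n:3][c:6]([OH:8])c1`.

Read the left side slowly. The substrate has a propyl group on N10, which bears H10 and a formal positive charge. O2 bears a formal negative charge and is bonded to the carbon next to N10. That same carbon also bears the trifluoroethoxy group and a ring carbon of the bicyclic part. The pyridone is a six-membered ring. In it, N3 bears H3 and C6 bears O8. On the right side, the former H3 stands on O2 and the former H10 stands on O8. So O2-H3 and H10-O8 form, while N10-H10 and N3-H3 break.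

In kind, the step is a proton relay via 2-pyridone which converts a zwitterionic tetrahedral adduct into the neutral form.

Take the forecaster's reasoning next, before any result. The forecaster reasoned that in the gas phase the charge-separated reactant would be very high in energy. The forecaster judged O2 a far stronger base than the deprotonated ring nitrogen. The forecaster thought that O2 would drive the motion. It expected H3 to be largely moved onto O2 at the saddle. It expected O2-H3 to be only somewhat longer than a normal hydroxyl bond. H10 should sit nearer N10 and should feel a pull toward O8. The forecaster reasoned that O8 would grow more basic as the pyridone gave up H3. It concluded that the barrier would be mostly the cost of shifting H3 across a short distance and that it should be very low. It then guessed one figure for the barrier and one length each for O2-H3 and H10-O8.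

Now to the calculation.

The neural network potential OrbMol v2 supplied energies and structures.

Counting starts at the reactant-side minimum, with gas-phase electronic energy; at the start of the path the molecules form a single complex.

The height of this step comes out in the calculation as a 4.9 kcal/mol barrier. The blind guess of 3.0 kcal/mol for the barrier lay 1.9 kcal/mol too low. For the step as a whole, there is a reaction energy that comes to -2.5 kcal/mol between the minima at either end, the products lying together as one complex. The start is one located arrangement of the partners, in one conformer, which need not be the lowest.

Next, look at the hydrogens, and begin with the two bonds that break. The computation shows an N10-H10 length of 1.05 Å in the path's first minimum and N3-H3 at 1.05 Å at the path's start. Now compare the same pair at the saddle point. N3-H3 at the saddle, 1.35 Å, is longer than N10-H10, 1.15 Å.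

A second measure helps in saying how far each bond has changed. The bond orders are Wiberg values, taken from GFN2-xTB. The two bonds that break carry a bond order of 0.61 for N10-H10 at the saddle and a bond order of 0.36 for N3-H3. The carbon-oxygen bond of the pyridone shows a bond order of 1.35 for O8-C6. On the forming side stand a bond order of 0.50 for O2-H3 and a bond order of 0.27 for H10-O8.

Now take the forming bonds by length. As a reference, the computed structure has O2-H3 measuring 0.99 Å at the path's product end and H10-O8 at 1.00 Å at the path's product end. The computed geometry of the saddle point then has O2-H3 measuring 1.15 Å at the transition state. The guess of 1.15 Å for O2-H3 proved right to the printed digit. On the pyridone side stands H10-O8 at 1.38 Å in the transition state. The forecast of 1.40 Å for H10-O8 ended up 0.02 Å too long. The potential was trained to match ωB97M-V with def2-TZVPD. One shift fitted to DFT on related steps lowered the energy of the saddle point by three tenths of a kcal/mol. The electronic energies contain no zero-point energy, and a hydrogen moves in this step.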